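What happens in this step, and how high is its barrier?

Take it from the structures, with the reacting atoms labelled: `C[C:1](=O)[O:4]/[C:8](C)=[N:7]/c1cc(F)cc(F)c1>>C[C:1](=O)[N:7](c1cc(F)cc(F)c1)[C:8](C)=[O:4]`. As drawn, from left to right, this step is a Mumm rearrangement.

Read the left side group by group. C1 is a carbonyl carbon: it bears a methyl group and a doubly bonded oxygen, and its third bond runs to O4. O4 is a single-bonded oxygen that links C1 to C8 and carries nothing else. C8 bears a second methyl group, the single bond to O4 and a double bond to N7. N7 carries an aryl group: a phenyl ring with two fluorine atoms, each meta to the ring carbon bonded to N7, and one hydrogen-bearing ring carbon between them. The reactant is an open chain apart from that aryl ring, and the chain runs C1, O4, C8, N7, with two atoms between C1 and N7. The two methyl groups, the carbonyl oxygen on C1 and the aryl ring keep their bonds on both sides of the arrow.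

Now the changes. One bond forms and one breaks: N7-C1 forms and O4-C1 breaks, so the acetyl group built on C1 passes from O4 to N7. In the same step C8-O4 rises to a double bond and C8-N7 drops to a single bond. The product, `C[C:1](=O)[N:7]([C:8](C)=[O:4])c1cc(F)cc(F)c1`, is an imide: N7 now bears two acetyl groups and the aryl ring, and O4 is bonded to C8 alone.

On geometries from B3LYP-D3(BJ)/def2-SVP throughout: electronic energies in the gas phase, with barriers from the reactant at its lowest located minimum. 17.9 kcal/mol at B3LYP-D3(BJ)/def2-SVP, 21.0 kcal/mol at ωB97M-V/def2-TZVP: this step's barrier moves by +3.1 kcal/mol between the two. Among the 96 steps of its class computed alike the median move is +1.9 kcal/mol; between +0.8 kcal/mol and +2.7 kcal/mol lie eight of ten: this step lies over the upper end of that span. The barrier at B3LYP-D3(BJ)/def2-SVP with the class's median added came within 1.1 kcal/mol of the barrier at ωB97M-V/def2-TZVP in eight of ten or more of these steps: allow for as much on a next step of the class. On this step itself 17.9 kcal/mol with the median added gives 19.8 kcal/mol, 1.2 kcal/mol from the 21.0 kcal/mol at ωB97M-V/def2-TZVP: outside that allowance; taken as it is, the barrier at B3LYP-D3(BJ)/def2-SVP misses that at ωB97M-V/def2-TZVP by 3.1 kcal/mol; this step is itself among the 96 steps counted.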